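A: Start with what is drawn. The reactant `CC(C)(O)[c:1]1o[n:6][c:4](C)[cH:5]1` is a five-membered ring holding an oxygen next to N6. C1 is bonded to that oxygen and carries the carbon with two methyl groups and a hydroxyl group. C4 is bonded to N6 and carries a methyl group. C5 lies between C1 and C4 and bears a hydrogen.

B: And the product?

A: It is `CC(C)(O)[C:1]12O[N:6]1[C:4](C)=[CH:5]2`. The bond C1-N6 forms across the ring. Oxygen, C1 and N6 then make a three-membered ring, and C1, N6, C4 and C5 a four-membered one.

B: What of the other bonds in the drawing?

A: C4-N6 drops to a single bond, and C4-C5 rises to a double bond. C1-C5 drops to a single bond. The side chain on C1 and the methyl group on C4 are drawn unchanged.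

B: Then an energy is needed. Under which convention?

A: For everything that comes next, the level is B3LYP-D3(BJ)/def2-SVP in the gas phase and the energies are given in electronic energy, unless something else is named; a barrier is counted from the minimum at the reactant end of the path. The saddle point and the minima on both sides were optimised there; the other levels are single points on those geometries.

B: Two questions, then. How does the barrier differ from level to level? What does the dispersion term do by itself?

A: On the dispersion term, at B3LYP-D3(BJ)/def2-SVP, in electronic energy, the D3(BJ) dispersion term moves the barrier, counted from the minimum at the reactant end of the path, by 0.4 kcal/mol, which counts as about the same.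

B: And with the other basis set?

A: For one such level, going from B3LYP-D3(BJ)/def2-SVP to M06-2X/def2-TZVP//B3LYP-D3(BJ)/def2-SVP, in electronic energy in the gas phase, lowers the barrier, counted from the minimum at the reactant end of the path, by 1.2 kcal/mol.

B: The remaining one?

A: There, going from B3LYP-D3(BJ)/def2-SVP to ωB97M-V/def2-TZVP//B3LYP-D3(BJ)/def2-SVP, in electronic energy in the gas phase, lowers the barrier, counted from the minimum at the reactant end of the path, by 3.3 kcal/mol.

B: Now the barriers themselves, in that same sequence of levels.

A: For the closure of C1-N6, on the geometries optimised at B3LYP-D3(BJ)/def2-SVP, the saddle point's and those of the minima on both sides, the barrier in electronic energy above the minimum at the reactant end of the path in the gas phase comes to 94.4 kcal/mol at B3LYP-D3(BJ)/def2-SVP, 94.8 kcal/mol at B3LYP/def2-SVP, 93.2 kcal/mol at M06-2X/def2-TZVP and 91.2 kcal/mol at ωB97M-V/def2-TZVP.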